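`N#[C:4][CH2:8][C:3](=O)[O:5]O`

Four atoms make up the ring in which everything happens here: C4, C8, C3 and O5. The starting material is the peroxy acid `N#[C:4][CH2:8][C:3](=O)[O:5]O`. In it the cyano carbon C4 hangs on the methylene carbon C8, C8 is joined to the carbonyl carbon C3, and C3 carries O5, the inner oxygen of the hydroperoxy group. The products are the ketene `O=[C:3]=[CH2:8]` and the cyano hydroperoxide `N#[C:4][O:5]O`.

Reading the two sides against each other gives the list of changes. O5-C4 forms. C8-C4 breaks. C3-O5 breaks. C8-C3, drawn single in the peroxy acid, rises to a double bond in the ketene. In plain terms the cyano group and the hydroperoxy group end up joined to each other, and the two carbons left between them walk away as ketene.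

Three things are open. Do the three bonds change as one event, or in a sequence, and in which? Where on the way does the top of the hill sit? And how high is that hill?

Two conventions are needed for the walk along the path. For the bonds, bond orders are Wiberg bond orders in the IAO basis and charges are IAO charges. For the heights, energies are given in electronic energy at B3LYP-D3(BJ)/def2-SVP in the gas phase, unless something else is named, and a barrier is counted from the minimum at the reactant end of the path.

The place to start looking is the gap across the ring, between O5 and C4, and beside it the two ring bonds at C4 and at O5: at 2% of the stretch of the path in which the bonds change the electronic energy at B3LYP-D3(BJ)/def2-SVP in the gas phase is 28.3 kcal/mol above the minimum at the reactant end of the path, with O5-C4 at 2.32 Å (bond order 0.03), C8-C4 at 1.46 Å (1.04), C3-O5 at 1.47 Å (0.90).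

Which of the three bonds moves, and in which order? On the sequence, along the path C3-O5 changes before O5-C4, and along the path O5-C4 changes before C8-C4.

Where is the summit in all this? In the calculation, the transition state lies at 54% of the stretch of the path in which the bonds change.

Past the summit, what still holds the cyano carbon to the methylene carbon, and has O5 any tie left to C3? A look at the ring on the product side: at 76% of the stretch of the path in which the bonds change the electronic energy at B3LYP-D3(BJ)/def2-SVP in the gas phase is 72.6 kcal/mol above the minimum at the reactant end of the path, with O5-C4 at 1.37 Å (bond order 0.98), C8-C4 at 1.81 Å (0.49), C3-O5 at 2.48 Å (0.04).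

That leaves the height of the hill. The path's own summit corresponds to a barrier of 78.6 kcal/mol in electronic energy above the minimum at the reactant end of the path at B3LYP-D3(BJ)/def2-SVP in the gas phase. A second energy evaluation on the same geometries yields a barrier of 79.5 kcal/mol in electronic energy above the minimum at the reactant end of the path at ωB97M-V/def2-TZVP//B3LYP-D3(BJ)/def2-SVP in the gas phase.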